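`C[N:4]=[N+:1]=[N-:6].C[C:2]#[C:5]c1ccccn1`

What does replacing the 2-pyridyl group on C5 by a (methoxycarbonyl)methyl group do to the barrier of the cycloaddition of methyl azide to an internal alkyne, and to its transition state?

The 2-pyridyl member is drawn as `C[N:4]=[N+:1]=[N-:6].C[C:2]#[C:5]c1ccccn1>>C[n:4]1[n:1][n:6][c:5](-c2ccccn2)[c:2]1C`, and the (methoxycarbonyl)methyl member as `C[N:4]=[N+:1]=[N-:6].COC(=O)C[C:5]#[C:2]C>>COC(=O)C[c:5]1[n:6][n:1][n:4](C)[c:2]1C`. In both, the azide `C[N:4]=[N+:1]=[N-:6]` carries a methyl group on N4, and N6 is its bare terminal nitrogen. In both, C2 of the alkyne carries a methyl group. N4-C2 forms and N6-C5 forms, so two new bonds close a five-membered ring with N1 between N4 and N6. The one change sits on C5, an atom that gains a bond. In the 2-pyridyl member a ring carbon of the pyridine is bonded directly to C5. In the other member a methylene stands between C5 and the ester group.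

The forecaster reasoned that the ester carbonyl could not conjugate with the triple bond across that methylene. It expected that alkyne to stay close to a plain dialkyl alkyne and to be a sluggish partner for an azide. The forecaster argued that the 2-pyridyl ring would be conjugated with the triple bond, would lower the alkyne acceptor orbital and would pull density toward C5. It thought that the ring would stabilize the negative charge building on C5. The forecaster expected the 2-pyridyl member to have the lower barrier, and it guessed a size for the gap.

The level is ωB97M-V/def2-TZVP//B3LYP-D3(BJ)/def2-SVP in the gas phase, the energies are given in electronic energy and a barrier is counted from the complex of the two partners, unless something else is named. The blind forecast that the 2-pyridyl member would have the lower barrier does not hold: the barrier in electronic energy above the complex of the two partners at ωB97M-V/def2-TZVP//B3LYP-D3(BJ)/def2-SVP in the gas phase for the (methoxycarbonyl)methyl member, 23.6 kcal/mol, is lower than that for the 2-pyridyl member, 27.1 kcal/mol. On the size of the gap, the blind forecast of 2.5 kcal/mol for the gap by which the 2-pyridyl member would lie below the other, both barriers taken in electronic energy above the complex of the two partners at ωB97M-V/def2-TZVP//B3LYP-D3(BJ)/def2-SVP in the gas phase, came out 6.0 kcal/mol too large. Going from one member to the other, the barrier in electronic energy above the complex of the two partners at ωB97M-V/def2-TZVP//B3LYP-D3(BJ)/def2-SVP in the gas phase of the 2-pyridyl member lies 3.5 kcal/mol above that of the (methoxycarbonyl)methyl member.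

The transition states come next, bond by bond. By bond order is meant the Wiberg bond order in the IAO basis, by charge the IAO charge, at B3LYP-D3(BJ)/def2-SVP. The group that was changed stands on C5, and the bond to ask about is N6-C5. How long is that bond in each member? N6-C5 at the transition state of the (methoxycarbonyl)methyl member, 2.17 Å, is shorter than that bond at the transition state of the 2-pyridyl member, 2.23 Å. N4-C2 closes at the methyl-bearing end of the alkyne, and the charges on the reacting atoms belong with it. The two members are about the same in the N4-C2 distance, the charge on N4, the charge on N6, the charge on C2 and the charge on C5, all at the transition state.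

Inside each transition state the two new bonds can be set side by side. For the (methoxycarbonyl)methyl member, N6-C5 at the transition state of the (methoxycarbonyl)methyl member, 2.17 Å, is shorter than N4-C2, 2.28 Å, and at the transition state of the (methoxycarbonyl)methyl member, N6-C5 and N4-C2 are about equally far along. For the 2-pyridyl member, N4-C2 at the transition state of the 2-pyridyl member, 2.25 Å, and N6-C5, 2.23 Å, are about the same, and at the transition state of the 2-pyridyl member, N6-C5 and N4-C2 are about equally far along. Along the path, the transition state is early in both members. Where the step ends, the reaction energy in electronic energy between the minima at the two ends of the path at ωB97M-V/def2-TZVP//B3LYP-D3(BJ)/def2-SVP in the gas phase for the (methoxycarbonyl)methyl member, -73.0 kcal/mol, and that for the 2-pyridyl member, -73.4 kcal/mol, are about the same.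

Does the N6-C5 distance at the transition state go along with the barrier in this pair?

In this pair the lower barrier in electronic energy above the complex of the two partners at ωB97M-V/def2-TZVP//B3LYP-D3(BJ)/def2-SVP in the gas phase goes with the shorter N6-C5 distance at the transition state.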